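What sits on the reacting atoms? One member as drawn answers that: `COC(=O)C[C:9]#[N+:5][S-:8].c1csc([CH:3]=[CH2:4])n1>>COC(=O)C[C:9]1=[N:5][S:8][CH2:4][C@@H:3]1c1nccs1`. The reactant on the left has C9 triple-bonded to N5, and N5 carries S8; N5 bears a positive formal charge and S8 a negative one. All four members share the partner `[CH2:4]=[CH:3]c1nccs1`, whose vinyl group has C3 attached to the thiazole ring and C4 as its methylene end. Two bonds form, C9-C3 and S8-C4, while C9-N5 drops to a double bond and C3-C4 drops to a single bond. The product as drawn, `COC(=O)CC1=NSC[C@@H]1c1nccs1`, has a new five-membered ring.

What varies, then? It is the group on C9, directly on a carbon that takes a new bond. Two members place a saturated carbon there. In `COC(=O)C[C:9]#[N+:5][S-:8]` that carbon is a methylene that carries the ester group, and in `CCC[C:9]#[N+:5][S-:8]` it begins a propyl chain. The other two place a benzene ring carbon on C9. In `[S-][N+]#Cc1ccc(Cl)cc1` the chlorine stands opposite the point of attachment, and in `Fc1ccccc1C#[N+][S-]` the fluorine stands on the ring carbon next to it.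

What should these groups do to the barrier? The forecaster reasoned that the vinylthiazole would give up electron density and the other partner would accept it. Groups that pull density away from C9 should therefore lower the barrier. The forecaster expected that the (methoxycarbonyl)methyl member would have the lowest barrier, with its group withdrawing through the methylene carbon. The propyl member should come second, as its chain would be unable to conjugate with the reacting atoms. The forecaster reasoned that both aryl groups would stabilise the reactant by conjugation and would partly lose that on bending at C9. Their barriers should therefore be the two highest. The forecaster expected that the 2-fluorophenyl member would stand above the 4-chlorophenyl member, with a fluorine next to C9 repelling the approaching alkene.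

How high is the climb in each member? What follows is electronic energy at ωB97M-V/def2-TZVP on geometries from B3LYP-D3(BJ)/def2-SVP in the gas phase wherever nothing else is named, with each barrier counted from the separated molecules. The blind forecast that the barriers would rise in the order the (methoxycarbonyl)methyl member, the propyl member, the 4-chlorophenyl member and the 2-fluorophenyl member holds as far as the calculation tells them apart: in rising order of the barrier in electronic energy above the separated molecules at ωB97M-V/def2-TZVP//B3LYP-D3(BJ)/def2-SVP in the gas phase: the (methoxycarbonyl)methyl member, 1.7 kcal/mol; the propyl member, 3.2 kcal/mol; the 2-fluorophenyl member, 4.3 kcal/mol, and the 4-chlorophenyl member, 5.3 kcal/mol, about the same. The barriers span a range of 3.6 kcal/mol between the lowest and the highest value of the barrier in electronic energy above the separated molecules at ωB97M-V/def2-TZVP//B3LYP-D3(BJ)/def2-SVP in the gas phase in the series.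

Next to know is the energy of the whole reaction. One value is a reaction energy for the (methoxycarbonyl)methyl member of -53.7 kcal/mol in electronic energy between the separate, relaxed molecules of the two sides at ωB97M-V/def2-TZVP//B3LYP-D3(BJ)/def2-SVP in the gas phase. Beside it stands a reaction energy for the 4-chlorophenyl member of -51.6 kcal/mol in electronic energy between the separate, relaxed molecules of the two sides at ωB97M-V/def2-TZVP//B3LYP-D3(BJ)/def2-SVP in the gas phase. Then comes a reaction energy for the 2-fluorophenyl member of -50.6 kcal/mol in electronic energy between the separate, relaxed molecules of the two sides at ωB97M-V/def2-TZVP//B3LYP-D3(BJ)/def2-SVP in the gas phase. The calculation closes the set with a reaction energy for the propyl member of -49.2 kcal/mol in electronic energy between the separate, relaxed molecules of the two sides at ωB97M-V/def2-TZVP//B3LYP-D3(BJ)/def2-SVP in the gas phase.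

Does the reaction energy go along with the barrier here?

Among the four members, in three of the five pairs that differ in both, the lower barrier in electronic energy above the separated molecules at ωB97M-V/def2-TZVP//B3LYP-D3(BJ)/def2-SVP in the gas phase goes with the lower reaction energy between the separate, relaxed molecules of the two sides, in the other two with the higher: the two do not go one way together.

Next come the two new bonds at the saddle point. The optimised structures have C9-C3 at 2.27 Å and S8-C4 at 2.56 Å at the transition state of the (methoxycarbonyl)methyl member, and C9-C3 at 2.27 Å and S8-C4 at 2.55 Å at the transition state of the propyl member. Beside these stand C9-C3 at 2.27 Å and S8-C4 at 2.53 Å at the transition state of the 2-fluorophenyl member, and C9-C3 at 2.30 Å and S8-C4 at 2.56 Å at the transition state of the 4-chlorophenyl member.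

Lengths are one measure; what is the other? By bond order is meant the Wiberg bond order in the IAO basis, at B3LYP-D3(BJ)/def2-SVP. C9-C3 has made 28% of its change in bond order at the transition state of the (methoxycarbonyl)methyl member, and S8-C4 has made 34% of its change in bond order. C9-C3 has made 28% of its change in bond order at the transition state of the propyl member, and S8-C4 has made 35% of its change in bond order. C9-C3 has made 28% of its change in bond order at the transition state of the 2-fluorophenyl member, and S8-C4 has made 36% of its change in bond order. C9-C3 has made 28% of its change in bond order at the transition state of the 4-chlorophenyl member, and S8-C4 has made 34% of its change in bond order.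

Where does the saddle point lie on the path? The transition state is early in all four members.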